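In `FC(F)(F)[C:6]#[N+:5][S-:3]` a trifluoromethyl group sits on C6, and C6 is joined by a triple bond to N5, which carries a formal positive charge. S3, at the other end of this chain, carries a formal negative charge and has no further substituent. In `C[C:2](c1ncco1)=[O:1]` the carbonyl carbon C2 bears a methyl group and an oxazole ring, bound through the ring carbon that lies between the ring nitrogen and the ring oxygen; O1 is the carbonyl oxygen and has no other neighbour. The two molecules are joined in `FC(F)(F)[C:6]#[N+:5][S-:3].C[C:2](c1ncco1)=[O:1]>>C[C@:2]1(c2ncco2)[S:3][N:5]=[C:6](C(F)(F)F)[O:1]1`. C6 and S3 are the two ends of the chain, and C2 and O1 are the two ends of the carbonyl group. Each end of the chain meets one end of the carbonyl group: C6 meets O1, and S3 meets C2.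

The product `C[C@@:2]1(c2ncco2)[O:1][C:6](C(F)(F)F)=[N:5][S:3]1` holds a new five-membered ring next to the oxazole ring. Its members are C2, S3, N5, C6 and O1. Two bonds form, C6-O1 and S3-C2. O1-C2 drops to a single bond, and C6-N5, drawn triple on the left, is drawn double on the right. N5 gains no new neighbour and stands between S3 and C6 in the ring. C2 now carries four different substituents, namely the methyl group, the oxazole ring, O1 and S3, and is a stereocentre. The trifluoromethyl group stays on C6, and the oxazole ring is drawn unchanged. The step drawn here, read from left to right, is a 1,3-dipolar cycloaddition of a nitrile sulfide to a carbonyl group.

Energies and distances along the way come from the calculation. The level is B3LYP-D3(BJ)/def2-SVP in the gas phase and the energies are given in electronic energy, unless something else is named; a barrier is counted from the complex of the two partners. The bond orders are of Wiberg's kind, in the IAO basis and the charges are IAO charges.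

Along the path the pairs to watch are O1 with C6 and S3 with C2. 3% into the stretch of the path in which the bonds change, the electronic energy at B3LYP-D3(BJ)/def2-SVP in the gas phase stands at 5.0 kcal/mol above the complex of the two partners; C6-O1 is 2.30 Å long (bond order 0.07), S3-C2 is 3.11 Å long (0.06). Where on the path does the transition state lie? The transition state lies at 33% of the stretch of the path in which the bonds change. How far have the two forming bonds changed at that point? The two forming bonds have made 29% of their change in bond order at the transition state, on average: by that measure (under 40% early, over 60% late) it is early; where it lies on the way, in per cent of the stretch, is another measure. How high is the barrier? The calculation gives a barrier of 10.6 kcal/mol in electronic energy above the complex of the two partners at B3LYP-D3(BJ)/def2-SVP in the gas phase. Beside it stands a barrier of 12.6 kcal/mol in electronic energy above the complex of the two partners at ωB97M-V/def2-TZVP//B3LYP-D3(BJ)/def2-SVP in the gas phase. Along the path the bonds change in one stage.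

C6-O1 and S3-C2 are then the bonds to look at again. 100% into the stretch of the path in which the bonds change, the electronic energy at B3LYP-D3(BJ)/def2-SVP in the gas phase stands at 20.8 kcal/mol below the complex of the two partners; C6-O1 is 1.36 Å long (bond order 1.03), S3-C2 is 2.05 Å long (0.82). At 100% of that stretch the path is not yet at its end: the energy there lies 4.4 kcal/mol above the minimum at the product end of the path. The step has a reaction energy of -25.2 kcal/mol in electronic energy between the minima at the two ends of the path at B3LYP-D3(BJ)/def2-SVP in the gas phase. For steps of this kind the more reliable ωB97M-V/def2-TZVP puts the reaction energy about 13 kcal/mol lower than B3LYP-D3(BJ)/def2-SVP does, which would make it about -38 kcal/mol for this step.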